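Start with the groups. In `C/[N:9]=[N+:1](\C)[N-:4]C1CC1` a methyl group sits on N9, a second methyl group on N1 and a cyclopropyl group on N4. In `C1C[CH:2]=[CH:8]O1` C8 carries the ring oxygen, C2 carries a ring methylene, and each of the two holds one hydrogen. The product is drawn as `C[N:9]1[N:1](C)[N:4](C2CC2)[C@@H:2]2CCO[C@H:8]12`. The step drawn here, read from left to right, is a 1,3-dipolar cycloaddition of an azimine to an alkene. In the nitrogen chain N9, N1, N4 the drawing puts a formal plus charge on N1 and a formal minus charge on N4, with a double bond between N9 and N1. C8 and C2 are the two carbons of the alkene's double bond. Two bonds form: N9-C8 and N4-C2. N9-N1 drops to a single bond, and C8-C2 drops to a single bond. The product carries no formal charges. Its new five-membered ring of N9, N1, N4, C2 and C8 is fused to the oxygen ring at C8 and C2, and C8 is bonded to both oxygen and nitrogen. Both of these carbons are drawn as stereocentres. At the saddle point the reacting atoms form a ring of five atoms, and the shape is exo. Every barrier here is an electronic energy at B3LYP-D3(BJ)/def2-SVP; each barrier stands above the separated molecules; the structures are the gas-phase ones throughout, and a solvent model is laid on them in single-point calculations. This step has a barrier of 13.0 kcal/mol in the gas phase and one of 15.8 kcal/mol in a conductor-like polarizable continuum model of acetonitrile: a change of +2.8 kcal/mol. In the class as counted, 203 steps, eight of ten shifts lie from +1.7 kcal/mol to +6.3 kcal/mol, around a median of +4.1 kcal/mol; this step belongs to those counted and lies within that span. Turning to a further step of this class, add 4.1 kcal/mol to its barrier in the gas phase to estimate the one in the conductor-like model of acetonitrile; the margin that goes with the estimate is 2.4 kcal/mol, the span's greatest distance from the median; the margin tells how well the one medium's barrier can stand in for the other's, nothing on the continuum model's accuracy; the margin of this class is larger than half of its median shift (2.4 kcal/mol against 4.1 kcal/mol): in eight of ten counted steps the barrier shifts the same way, by +1.7 kcal/mol at one end and +6.3 kcal/mol at the other. With this step's own numbers the rule reads 13.0 kcal/mol plus 4.1 kcal/mol, or 17.1 kcal/mol; computed in the conductor-like model of acetonitrile, the barrier is 15.8 kcal/mol; the two lie 1.3 kcal/mol apart, inside the margin; with nothing added the gap would be 2.8 kcal/mol.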